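Begin at the reactant end of the path, with the two molecules as drawn and nothing taken on trust. The step is `C/[C:5](C1OCCO1)=[S+:4]\[O-:8].O=C[CH:3]=[CH2:9]>>C[C@@:5]1(C2OCCO2)[S:4][O:8][CH2:9][C@@H:3]1C=O`. The step drawn here, read from left to right, is a 1,3-dipolar cycloaddition of a sulfine (a thiocarbonyl oxide) to an alkene.

On the left stands `C/[C:5](=[S+:4]\[O-:8])C1OCCO1`. Its C5 carries a methyl group and a five-membered ring with two oxygen atoms. C5 is double-bonded to S4, S4 bears the formal positive charge, and O8, bonded to S4, bears the formal negative charge. Beside it stands `[CH2:9]=[CH:3]C=O`. Its C3 carries an aldehyde group and is double-bonded to the methylene end C9.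

What must change can be read from the drawing. Two bonds form, C5-C3 and O8-C9. The pairing is specific: C5 meets the carbon that bears the aldehyde group, and O8 meets the methylene end. C5-S4 drops to a single bond, and so does C3-C9. S4 gains no new partner and stays bonded to C5 and O8. The ring drawn in `C[C@@:5]1(C2OCCO2)[S:4][O:8][CH2:9][C@@H:3]1C=O` has five atoms: C5, S4, O8, C9 and C3. The aldehyde group stays on C3, and C5 keeps its methyl group and its ring with two oxygen atoms.

The calculation has to speak now, and its terms come ahead of any number. Unless something else is named, an energy here is an electronic energy at B3LYP-D3(BJ)/def2-SVP in the gas phase, and a barrier is counted from the complex of the two partners. Bond orders are Wiberg bond orders in the IAO basis.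

Where do C5 and C3 stand, and O8 and C9, at a point on the way up? 27% into the stretch of the path in which the bonds change, the electronic energy at B3LYP-D3(BJ)/def2-SVP in the gas phase stands at 13.0 kcal/mol above the complex of the two partners; C5-C3 is 2.60 Å long (bond order 0.10), O8-C9 is 2.19 Å long (0.21).

Now the top of the path. Where does the transition state lie? The transition state lies at 49% of the stretch of the path in which the bonds change. Early or late, then? Judged by how far the bond changes have come, the transition state is early. In the calculation this transition state is endo, with the aldehyde's carbonyl group s-trans to the reacting C3-C9 double bond, and its reacting atoms form a ring of five.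

How high does the path go? The calculation gives a barrier of 17.5 kcal/mol in electronic energy above the complex of the two partners at B3LYP-D3(BJ)/def2-SVP in the gas phase. Beside it stands a barrier of 26.1 kcal/mol in electronic energy above the complex of the two partners at ωB97M-V/def2-TZVP//B3LYP-D3(BJ)/def2-SVP in the gas phase.

Is there a stop along the way? How many stages does the path have? The path has a single stage.

Past the top, do C5-C3 and O8-C9 deserve the name of bonds yet? 97% into the stretch of the path in which the bonds change, the electronic energy at B3LYP-D3(BJ)/def2-SVP in the gas phase stands at 11.9 kcal/mol below the complex of the two partners; C5-C3 is 1.81 Å long (bond order 0.85), O8-C9 is 1.44 Å long (0.95). The point at 97% of that stretch is not the path's end: its energy stands 13.1 kcal/mol above the minimum at the product end of the path. The step as a whole has a reaction energy of -25.0 kcal/mol in electronic energy between the minima at the two ends of the path at B3LYP-D3(BJ)/def2-SVP in the gas phase. Oxidised sulfur needs a larger basis than def2-SVP. With the geometries unchanged, a better level, ωB97M-V/def2-TZVP, gives this step a reaction energy of -21.5 kcal/mol.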